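How far along its path does the saddle point of this step lie, and does the step go with the others of its class?

Good question, and we can take it patiently, starting from the drawing. Begin with the groups. In the reactant, `CC(=O)C[C:2]1([Cl:4])[N:1]=[N:6]1`, one carbon, C2, bears a chlorine atom, Cl4, and a methylene group. That methylene carbon is joined in turn to a carbonyl carbon, and the carbonyl carbon bears the oxygen of a ketone and a methyl group. Reading outward from C2, then, the chain runs methylene, carbonyl, methyl. The remaining two neighbours of C2 are the nitrogen atoms N1 and N6, which are joined to each other by a double bond. The reactant holds one ring, and that ring has three atoms. Its members are C2, N1 and N6. Each nitrogen atom carries its ring neighbours and nothing else.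

Here is the whole reaction with its labels: `CC(=O)C[C@:2]1([Cl:4])[N:1]=[N:6]1>>CC(=O)C[C:2][Cl:4].[N:1]#[N:6]`. As drawn, from left to right, this step is a loss of dinitrogen from a diazirine to a carbene.

Now the account, bond by bond. C2-N1 breaks, and C2-N6 breaks in the same step. N1-N6, drawn as a double bond in the ring, is a triple bond in the product `[N:1]#[N:6]`, and that molecule holds both nitrogen atoms and nothing else. The other product, `CC(=O)C[C:2][Cl:4]`, keeps every carbon, the oxygen and the chlorine atom of the reactant. In it C2 has two neighbours, Cl4 and the methylene carbon, where the reactant has four. C2-Cl4 is drawn as a single bond on both sides of the arrow. The methylene group, the carbonyl group and the methyl group are drawn alike on both sides as well. One molecule thus becomes two. The question for the path is how far C2-N1 and C2-N6 have come at the saddle point, with the reactant at one end and these two products at the other.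

A bond's progress is the share made of its change in Wiberg bond order from end to end of the path; the energies, electronic, in the gas phase, at B3LYP-D3(BJ)/def2-SVP, count from the minimum at the reactant end of the path. 35.6 kcal/mol up to the saddle point, +11.4 kcal/mol from end to end of the path. The saddle point in numbers: C2-N1 1.77 Å (bond order 0.62) and C2-N6 2.07 Å (bond order 0.50). 42%: so far, on the mean, the two breaking bonds have come at the saddle point; over 54 steps of the class, computed alike, the median is 37%, and the middle eight tenths run from 31% to 42%: this step lies at the upper edge of that span, within a point of its end. Of these steps the half with a reaction energy of +2.2 kcal/mol or under has its saddle points at a median of 35%, the other half at 41%: in this class the bonds have come less far at the saddle points of the steps with the lower reaction energies; this step is of the half with the higher reaction energies. Three classes, computed alike and ordered by their median reaction energies, each with that median and, behind it, the median of how far the bonds have come at its saddle points: a retro-Diels-Alder loss of carbon dioxide from the bicyclic adduct of a 2-pyrone and an alkyne, 169 steps: -53.1 kcal/mol, 39%; a six-electron ring closure of a dienylketene to a cyclohexa-2,4-dienone, 118 steps: -28.6 kcal/mol, 27%; this step's class, 54 steps: +2.2 kcal/mol, 37%. A next step of this step's class has 6 points to allow for around the class's median: eight of ten or more of its steps keep within that; less far the lower that next step's reaction energy. At the more reliable ωB97M-V/def2-TZVP the median reaction energy for this step's class would be about -3 kcal/mol in place of +2.2 kcal/mol, so over half of the steps counted for it are downhill, not uphill.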